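Bonds to sort out by label in `C=C(N)[C:4](=O)[C:2](=[O:5])[NH:8]O>>[O+:5]#[C-:2].C=C(N)[C:4](=O)[NH:8]O`: N8-C4 forms, C2-C4 breaks, N8-C2 breaks. A class means here the same pattern of bonds that form, break or change their order, between the same elements; its members are steps of two public data sets, computed anew.

Note to self, go through the structures slowly. One molecule goes in and two come out. The reactant `C=C(N)[C:4](=O)[C:2](=[O:5])[NH:8]O` is an open chain with no ring in it. Going along the chain from the methylene end: that end is double-bonded to a carbon carrying an amino group, and that carbon is bonded to C4. C4 carries a carbonyl oxygen with no label, and it is bonded directly to C2. C2 is the other carbonyl carbon: it holds O5 by a double bond and is also bonded to N8. N8 bears one hydrogen and a hydroxyl group.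

So the four labelled atoms are C2, C4, O5 and N8. C2 has three neighbours in the reactant, namely C4, O5 and N8, and it loses two of them in this step. The methylene end, the amino group, the unlabelled carbonyl oxygen and the hydroxyl group are drawn the same on both sides.

The products are `[C-:2]#[O+:5]`, carbon monoxide, and `C=C(N)[C:4](=O)[NH:8]O`. In carbon monoxide C2 bears O5 alone, drawn with a triple bond, a formal negative charge on C2 and a formal positive charge on O5. In the other product the new bond joins C4 to N8, and C4 now bears nitrogen where it bore C2. At the saddle point C2, C4 and N8 form a three-membered ring, and C2-O5 lies outside it.

Electronic energies in the gas phase, barriers from the minimum at the reactant end of the path; both levels on geometries from B3LYP-D3(BJ)/def2-SVP. 64.9 kcal/mol at B3LYP/def2-SVP, 64.3 kcal/mol at B3LYP-D3(BJ)/def2-SVP: this step's barrier moves by -0.6 kcal/mol between the two. Over 58 steps of the class, computed alike, that change has a median of -0.6 kcal/mol; its middle eight tenths run from -1.3 kcal/mol to -0.1 kcal/mol: this step lies inside that span. For a next step of this class computed alike: add the class's median to the barrier at B3LYP/def2-SVP and allow for 0.7 kcal/mol: in eight of ten or more of these steps the sum lay that near the barrier at B3LYP-D3(BJ)/def2-SVP. For this step the sum is 64.3 kcal/mol and the barrier at B3LYP-D3(BJ)/def2-SVP 64.3 kcal/mol: 0.0 kcal/mol apart, within the allowance; with nothing added the two barriers lie 0.6 kcal/mol apart; this step is one of the 58 steps counted.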